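`N[c:2]1o[cH:8][c:9](N)[cH:6]1`

One bond has to be made, C2-C8, and none is broken outright. In the reactant `N[c:2]1o[cH:8][c:9](N)[cH:6]1` the ring oxygen joins C2 and C8, and the remaining ring carbons C6 and C9 complete a five-membered ring; C2 and C9 each carry an amino group, while C8 and C6 each carry a hydrogen. Joining C2 to C8 across the oxygen gives the bicyclic product `N[C@@:2]12O[C@@H:8]1[C:9](N)=[CH:6]2`, in which the oxygen, C2 and C8 make up a three-membered ring fused to a four-membered carbon ring built from C2, C6, C9 and C8. The double bonds have to be redrawn as well. C2-C6 drops to a single bond, C9-C8 drops to a single bond, and C9-C6 rises to a double bond, so the product keeps one carbon-carbon double bond, which bears the amino group at C9. At the saddle point the reacting atoms C2 and C8 form a ring of three atoms with the bridging oxygen. The saddle point and the minima on both sides of it were optimised at B3LYP-D3(BJ)/def2-SVP in the gas phase; every other level enters as a single point on those geometries.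

How high is the climb from the reactant to this saddle point, and how does the number move when the level is changed while the geometries stay as they are? How does the energy of the bicyclic product, counted from the reactant, respond to the same changes? A convention for the energies is needed at this point: barriers are counted from the minimum at the reactant end of the path; unless something else is named they are given in electronic energy, in the gas phase, at B3LYP-D3(BJ)/def2-SVP. For the ring closure the calculation finds a 77.2 kcal/mol barrier in electronic energy above the minimum at the reactant end of the path at B3LYP-D3(BJ)/def2-SVP in the gas phase. Leaving the dispersion term out of the energy yields a 77.0 kcal/mol barrier in electronic energy above the minimum at the reactant end of the path at B3LYP/def2-SVP//B3LYP-D3(BJ)/def2-SVP in the gas phase. The next level in the series returns a 75.5 kcal/mol barrier in electronic energy above the minimum at the reactant end of the path at M06-2X/def2-TZVP//B3LYP-D3(BJ)/def2-SVP in the gas phase. The series closes with a 75.1 kcal/mol barrier in electronic energy above the minimum at the reactant end of the path at ωB97M-V/def2-TZVP//B3LYP-D3(BJ)/def2-SVP in the gas phase.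

The reaction energies are taken in the same order of levels. The geometry's own level has a 63.0 kcal/mol reaction energy in electronic energy between the minima at the two ends of the path at B3LYP-D3(BJ)/def2-SVP in the gas phase. The energy evaluated free of the dispersion term comes out as a 62.6 kcal/mol reaction energy in electronic energy between the minima at the two ends of the path at B3LYP/def2-SVP//B3LYP-D3(BJ)/def2-SVP in the gas phase. Next stands a 58.9 kcal/mol reaction energy in electronic energy between the minima at the two ends of the path at M06-2X/def2-TZVP//B3LYP-D3(BJ)/def2-SVP in the gas phase. The fourth value is a 57.9 kcal/mol reaction energy in electronic energy between the minima at the two ends of the path at ωB97M-V/def2-TZVP//B3LYP-D3(BJ)/def2-SVP in the gas phase.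

Now the shifts of the barrier against the geometry's own level. As for the dispersion correction, at B3LYP-D3(BJ)/def2-SVP, in electronic energy, the D3(BJ) dispersion term moves the barrier, counted from the minimum at the reactant end of the path, by 0.3 kcal/mol, which counts as about the same. For the first of the two remaining levels, going from B3LYP-D3(BJ)/def2-SVP to M06-2X/def2-TZVP//B3LYP-D3(BJ)/def2-SVP, in electronic energy in the gas phase, lowers the barrier, counted from the minimum at the reactant end of the path, by 1.7 kcal/mol. For the second, going from B3LYP-D3(BJ)/def2-SVP to ωB97M-V/def2-TZVP//B3LYP-D3(BJ)/def2-SVP, in electronic energy in the gas phase, lowers the barrier, counted from the minimum at the reactant end of the path, by 2.1 kcal/mol.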